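What strikes the eye first in `c1(-c2c(Cl)[c:3](nc3nn(c(c32)N)-c2ccccc2)[Cl:2])ccccc1.c1cc[c:1](cc1)[O-:4]>>c12c(nn(c2N)-c2ccccc2)n[c:3](c(c1-c1ccccc1)Cl)[O:4][c:1]1ccccc1.[Cl-:2]`? The forecaster reasoned that C3 would be activated by the ring nitrogen beside it. It thought the neighbouring chlorine would help too, through its inductive pull and polarisability. The forecaster judged that the fused pyrazole nitrogens would add some further electron demand. The amino group on the five-membered ring was thought to push electron density into the bicycle against all this. The forecaster concluded that the site would be moderately electrophilic, since no nitro-type acceptor was in sight.

What do the drawn structures commit the step to? The step is an attack of an anionic nucleophile on an aromatic carbon that bears a halogen. The phenoxide carries its negative charge on O4, which is bonded to C1. In the substrate, C3 bears Cl2. As drawn, C3-O4 forms and C3-Cl2 breaks, and chloride leaves with the negative charge.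

How high should the barrier be? The forecaster reasoned that phenoxide would be a rather weak nucleophile and chloride a good leaving group. The bare anion should bind strongly to the substrate in the reactants. The forecaster argued that this binding would be lost at the transition state, where the charge should be more spread out. It concluded that this loss would weigh on the barrier.

And the two bonds that change? The forecaster reasoned that adding the poor nucleophile would be the costly part and that expelling chloride would come easily. It expected C3-O4 to be largely formed at the transition state, though short of complete. C3-Cl2 should be stretched moderately there.

Now the calculation. Both geometries and energies rest on a neural network potential, OrbMol v2. The measure is gas-phase electronic energy, from the complex of both partners.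

How high, then, is the barrier? The overall balance of the step is a reaction energy of -24.2 kcal/mol, between the path's two minima, with the products together as one complex. The climb comes out as a barrier of 22.4 kcal/mol. The blind forecast of 17.0 kcal/mol for the barrier turned out 5.4 kcal/mol too low. The start is one located arrangement of the partners, in one conformer, which need not be the lowest.

How far have the bonds changed at the top? Bond orders (Wiberg) and charges come from GFN2-xTB. The oxygen side shows C3-O4 with a bond order of 0.48 at the transition state, next to C1-O4 with a bond order of 1.18. For the new bond, the optimised structures have C3-O4 at 1.36 Å at the product end and C3-O4 at 1.80 Å at the transition state. The forecast of 1.85 Å for C3-O4 proved 0.05 Å too long.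

The last question concerns the chlorine side, which shows C3-Cl2 with a bond order of 0.90. Its lengths are C3-Cl2 at 1.75 Å at the start of the path and C3-Cl2 at 1.79 Å in the transition structure. The forecast of 2.10 Å for C3-Cl2 came out 0.31 Å too long. The potential stands in for ωB97M-V with def2-TZVPD. The energy of the saddle point was lowered by three tenths of a kcal/mol, to match DFT on like steps.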